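As a synthetic chemist, I look at what hangs on the reacting atoms before I look at any energy. In `COC(=O)C[C:5]#[N+:3][S-:7]`, C5 carries a methylene that leads on to the methyl ester group. N3 stands next to C5 with a formal positive charge, and S7 is the end atom with a formal negative charge. In `c1ccc([C:1]#[CH:6])nc1`, C1 carries a pyridine ring, attached at the ring carbon next to the ring nitrogen, while C6 is the open end of the alkyne and bears one hydrogen.

The whole step is drawn as `COC(=O)C[C:5]#[N+:3][S-:7].c1ccc([C:1]#[CH:6])nc1>>COC(=O)C[c:5]1[n:3][s:7][c:1](-c2ccccn2)[cH:6]1`.

As drawn, from left to right, this step is a 1,3-dipolar cycloaddition of a nitrile sulfide to an alkyne.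

Two new bonds form here, C5-C6 and S7-C1. The pyridine ring ends up on the ring carbon bonded to sulfur, and the arm with the ester ends up on the ring carbon bonded to nitrogen. The product has a five-membered ring with nitrogen and sulfur side by side.

The saddle point for this step and the minima on both sides were optimised at B3LYP-D3(BJ)/def2-SVP, and each other level here is a single point on those same geometries. What happens to the barrier of this one saddle point when the level changes? How high does it stand at each level? What becomes of the energy of the whole reaction?

For what comes next, energies are given in electronic energy at B3LYP-D3(BJ)/def2-SVP in the gas phase, unless something else is named, and a barrier is counted from the separated molecules.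

I take one functional at a time, with the smaller basis set ahead of the larger one. Set against B3LYP-D3(BJ)/def2-SVP, M06-2X/6-31G(d)//B3LYP-D3(BJ)/def2-SVP raises the barrier, counted from the separated molecules, by 5.5 kcal/mol, both in electronic energy in the gas phase. Moving to the other basis set, set against B3LYP-D3(BJ)/def2-SVP, M06-2X/def2-TZVP//B3LYP-D3(BJ)/def2-SVP raises the barrier, counted from the separated molecules, by 7.6 kcal/mol, both in electronic energy in the gas phase. Now the second functional, in the same order. Set against B3LYP-D3(BJ)/def2-SVP, ωB97X-D/def2-SVP//B3LYP-D3(BJ)/def2-SVP raises the barrier, counted from the separated molecules, by 4.9 kcal/mol, both in electronic energy in the gas phase. With its other basis set, set against B3LYP-D3(BJ)/def2-SVP, ωB97X-D/def2-TZVP//B3LYP-D3(BJ)/def2-SVP raises the barrier, counted from the separated molecules, by 8.7 kcal/mol, both in electronic energy in the gas phase.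

So what height does a chemist reading these results have in front of them at each level? With the saddle point and the minima on both sides kept as optimised at B3LYP-D3(BJ)/def2-SVP, the barrier in electronic energy above the separated molecules in the gas phase comes to 3.2 kcal/mol at B3LYP-D3(BJ)/def2-SVP, 8.7 kcal/mol at M06-2X/6-31G(d), 10.8 kcal/mol at M06-2X/def2-TZVP, 8.1 kcal/mol at ωB97X-D/def2-SVP and 11.9 kcal/mol at ωB97X-D/def2-TZVP.

Now the other end of the step, the ring product set against the two starting molecules. The calculation arrives at a -88.6 kcal/mol reaction energy in electronic energy between the separate, relaxed molecules of the two sides at B3LYP-D3(BJ)/def2-SVP in the gas phase. Next comes a -90.1 kcal/mol reaction energy in electronic energy between the separate, relaxed molecules of the two sides at M06-2X/6-31G(d)//B3LYP-D3(BJ)/def2-SVP in the gas phase. The same geometries also yield a -86.7 kcal/mol reaction energy in electronic energy between the separate, relaxed molecules of the two sides at M06-2X/def2-TZVP//B3LYP-D3(BJ)/def2-SVP in the gas phase. Then there is a -93.8 kcal/mol reaction energy in electronic energy between the separate, relaxed molecules of the two sides at ωB97X-D/def2-SVP//B3LYP-D3(BJ)/def2-SVP in the gas phase. The final single point gives a -90.9 kcal/mol reaction energy in electronic energy between the separate, relaxed molecules of the two sides at ωB97X-D/def2-TZVP//B3LYP-D3(BJ)/def2-SVP in the gas phase.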